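`Br[C:7]([CH:9]=[CH2:6])=[CH2:4].Clc1cccc(C[CH:3]=[O:5])c1`

The bromine sits on C7, an inner carbon of the diene, and C7 also carries the methylene end C4. The other methylene end, C6, hangs on C9. On the aldehyde, the carbonyl carbon C3 carries a methylene group, and that group leads to a chlorophenyl ring. The step as drawn is `Br[C:7]([CH:9]=[CH2:6])=[CH2:4].Clc1cccc(C[CH:3]=[O:5])c1>>Clc1cccc(C[C@@H:3]2[CH2:4][C:7](Br)=[CH:9][CH2:6][O:5]2)c1`. As drawn, from left to right, this step is a hetero-Diels-Alder reaction of a diene with a heterodienophile. Two bonds form, C4-C3 and C6-O5, and these close a six-membered ring. C3-O5 drops to a single bond, C4-C7 and C9-C6 each drop to a single bond, and C7-C9 rises to a double bond that keeps the bromine on C7.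

The forecaster reasoned that a bromine on an inner diene carbon should do little for the diene. It thought a simple aldehyde a poor partner, and it argued that the chlorophenyl ring was too remote from C3 to help the carbonyl. The forecaster concluded that an uncatalysed addition of this kind should be slow. For the overall energy, the forecaster reasoned that two pi bonds would be traded for two sigma bonds and a new ring. It expected the strong carbonyl pi bond to make the step less downhill than an all-carbon case, and it expected the bromine to count for little either way.

The setting, unless another is named: electronic energy, ωB97M-V/def2-TZVP//B3LYP-D3(BJ)/def2-SVP, the gas phase, with a barrier measured from the separated molecules. The bare climb comes out as a 23.5 kcal/mol barrier at ωB97M-V/def2-TZVP//B3LYP-D3(BJ)/def2-SVP in the gas phase, in electronic energy, above the separated molecules. The blind forecast of 27.0 kcal/mol for the barrier in electronic energy above the separated molecules at ωB97M-V/def2-TZVP//B3LYP-D3(BJ)/def2-SVP in the gas phase came out 3.5 kcal/mol too high. With zero-point energy the figure is a 25.6 kcal/mol barrier at ωB97M-V/def2-TZVP//B3LYP-D3(BJ)/def2-SVP in the gas phase, in electronic energy with zero-point energy, above the separated molecules. The enthalpy figure is a 24.7 kcal/mol barrier at ωB97M-V/def2-TZVP//B3LYP-D3(BJ)/def2-SVP in the gas phase, in enthalpy, above the separated molecules. Going over to free energy brings a 39.8 kcal/mol barrier at ωB97M-V/def2-TZVP//B3LYP-D3(BJ)/def2-SVP in the gas phase, in free energy (harmonic, 1 atm), above the separated molecules. With the low modes treated after Grimme, the calculation shows a 40.4 kcal/mol barrier at ωB97M-V/def2-TZVP//B3LYP-D3(BJ)/def2-SVP in the gas phase, in free energy (low modes after Grimme, 1 atm), above the separated molecules.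

The standard state is the pressure or concentration at which each molecule is taken to stand when its free energy is quoted. On the molar standard state the harmonic figure is a 37.9 kcal/mol barrier at ωB97M-V/def2-TZVP//B3LYP-D3(BJ)/def2-SVP in the gas phase, in free energy (harmonic, 1 M), above the separated molecules. The Grimme treatment on that same standard state shows a 38.5 kcal/mol barrier at ωB97M-V/def2-TZVP//B3LYP-D3(BJ)/def2-SVP in the gas phase, in free energy (low modes after Grimme, 1 M), above the separated molecules.

The count can also start from the complex that the two partners form. From there the climb is a 28.5 kcal/mol barrier at ωB97M-V/def2-TZVP//B3LYP-D3(BJ)/def2-SVP in the gas phase, in electronic energy, above the complex of the two partners. The free-energy figure from that complex is a 32.3 kcal/mol barrier at ωB97M-V/def2-TZVP//B3LYP-D3(BJ)/def2-SVP in the gas phase, in free energy (harmonic, 1 atm), above the complex of the two partners. Counted from the complex of the two partners the barrier in electronic energy at B3LYP-D3(BJ)/def2-SVP in the gas phase is 8.0 kcal/mol higher than counted from the separated molecules. The depth of the complex is no sharp number here: in a double-zeta basis close partners borrow each other's basis functions, and that lowers both the complex and the transition state by a few kcal/mol against the separated molecules.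

Now to where the step leads. The step shows a reaction energy of -24.9 kcal/mol at ωB97M-V/def2-TZVP//B3LYP-D3(BJ)/def2-SVP in the gas phase, in electronic energy, between the minima at the two ends of the path. The same minima show a reaction energy of -22.2 kcal/mol at B3LYP-D3(BJ)/def2-SVP in the gas phase, in electronic energy, between the minima at the two ends of the path. The step also has a reaction energy of -29.9 kcal/mol at ωB97M-V/def2-TZVP//B3LYP-D3(BJ)/def2-SVP in the gas phase, in electronic energy, between the separate, relaxed molecules of the two sides. The blind forecast of -22.0 kcal/mol for the reaction energy in electronic energy between the separate, relaxed molecules of the two sides at ωB97M-V/def2-TZVP//B3LYP-D3(BJ)/def2-SVP in the gas phase came out 7.9 kcal/mol too high.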